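Begin with what the forecaster had in front of it: the structures, the bonds that change and the question asked, and not one number from the calculation. You can look at the same drawing: `[CH2:1]([Br:7])CCC[N:2]1CCCC[C@H]1c1nc(-c2cnccc2)sc1-c1n[nH]c(C(NCC)=O)c1>>c1(C(NCC)=O)cc(-c2sc(-c3cccnc3)nc2[C@@H]2CCCC[N+:2]23CCC[CH2:1]3)n[nH]1.[Br-:7]`. In kind, the step is a cyclisation in which an amine displaces bromide from its own chain.

What can you read off the structures? In the reactant a saturated six-membered ring holds one nitrogen. That atom is N2, and a chain of four carbons runs from it to C1, which bears Br7. N2-C1 forms and C1-Br7 breaks. The product has a five-membered ring beside the six-membered one, the two sharing a positively charged atom, and bromide stands apart.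

So how high should the barrier be? The forecaster reasoned that a neutral molecule would have to separate charge in the gas phase, and that this would be the main source of the barrier. It thought a bromide leaving group and a primary carbon would favour substitution. It reasoned that the tether would bend the approach away from linear at some cost. It judged N2 to be a fairly hindered amine. It thought the large polarizable ring system would stabilise the developing charge. The forecaster concluded that this case would be similar to simple amines with methyl bromide in the gas phase.

And the lengths? The forecaster expected a late transition state. It reasoned that bromide would have to be pulled well away before the charge-separated structure became favourable. It expected C1-Br7 to be greatly stretched and N2-C1 to be fairly short. It thought the tether would hold N2 close to C1.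

Now you can turn to the calculation. Both geometries and energies rest on OrbMol v2, a neural network potential. For everything below, counting starts at the minimum on the reactant side, with gas-phase electronic energy.

What is the barrier, then? The calculation arrives at a barrier that comes to 17.5 kcal/mol. The blind forecast of 24.0 kcal/mol for the barrier proved 6.5 kcal/mol too high. The step as a whole comes with a -4.5 kcal/mol reaction energy between the two end minima, where the products remain together as an ion pair. The path was traced from one initial conformer.

What about the bonding at the saddle point? Here the bond orders are of Wiberg's kind, by GFN2-xTB. The saddle point has a C1-Br7 bond order of 0.59 at the saddle, beside an N2-C1 bond order of 0.29. That puts the transition state earlier than the forecaster expected.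

Look at the bond to bromine next. The reactant has C1-Br7 of length 1.97 Å at the path's start, and the computed saddle point shows C1-Br7 at 2.46 Å at the saddle. The forecast of 2.60 Å for C1-Br7 proved 0.14 Å too long.

What remains? In the product you find N2-C1 at 1.52 Å at the path's product end, and the saddle point shows N2-C1 measuring 2.14 Å at the saddle. The forecast of 2.03 Å for N2-C1 proved 0.11 Å too short. The potential stands in for ωB97M-V/def2-TZVPD.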